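In `COC(=O)[c:7]1c(=O)o[cH:3][cH:4][cH:8]1.C[C:6](CO)=[CH2:2]>>COC(=O)[C@@:7]12C(=O)O[C@@H:3]([CH:4]=[CH:8]1)[C@:6](C)(CO)[CH2:2]2` the left-hand ring is a six-membered lactone. C7 carries the methyl ester group and is also bonded to the ring's carbonyl carbon. C3 is bonded to the ring oxygen and carries one hydrogen, as do C4 and C8. In the open-chain partner, C6 carries a methyl group and a hydroxymethyl group, and C2 is a methylene end joined to C6 by the double bond.

Which carbons of the ring take part? Drawn with localised double bonds, the ring has C7-C8 and C4-C3 as double bonds, joined by the single bond C8-C4. That makes a diene, a chain of four carbons running from C7 to C3. The carbonyl carbon and the ring oxygen lie outside this chain and link its two ends.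

Which new bonds does the product hold? In `COC(=O)[C@:7]12[CH:8]=[CH:4][C@H:3](OC1=O)[C@:6](C)(CO)[CH2:2]2` C7 is bonded to C2, and C3 is bonded to C6. So the methylene end is attached to the carbon bearing the ester group, and the carbon with the methyl and hydroxymethyl groups is attached to the carbon next to the ring oxygen. Two bonds form in the same step, and none breaks.

What ring results? C7, C8, C4, C3, C6 and C2 make up a new six-membered ring, and it holds one double bond, C8-C4. The carbonyl carbon and the ring oxygen remain as a two-atom bridge between C7 and C3, so the product is bicyclic, with C7 and C3 as its bridgeheads. C6 now has four carbon neighbours: C3, C2, the methyl carbon and the hydroxymethyl carbon. C7 also has four: C8, C2, the ester carbon and the ring's carbonyl carbon.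

How high is the barrier of this step?

No structure was relaxed in a solvent: each number there rests on single points at the gas-phase geometries and is set against the gas phase; energies are electronic, at B3LYP-D3(BJ)/def2-SVP, the barrier counted from the complex of the two partners; 0.5 kcal/mol or less counts as about the same. The calculation gives the step a barrier of 27.6 kcal/mol in the gas phase. The conductor-like model lowers the barrier by 1.2 kcal/mol in acetonitrile and lowers it by 0.6 kcal/mol in toluene. SMD lowers the barrier by 1.1 kcal/mol in acetonitrile and lowers it by 0.4 kcal/mol in toluene: the second counts as about the same as in the gas phase. For each solvent the two continuum models, the conductor-like one and SMD, give barriers within 0.5 kcal/mol of each other.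

By charge is meant the IAO charge. The labelled atoms, as drawn, are the four diene carbons C7, C8, C4 and C3 and the two alkene carbons C2 and C6; at them C7-C2 and C3-C6 form, C7-C8, C4-C3 and C2-C6 drop to single bonds, and C8-C4 rises to a double bond. The labelled atoms bear 0.12 e less charge, whatever its sign, at the transition state than at the reactant end of the path. Take 100 steps computed alike whose labelled atoms bear over 0.10 e less charge, signs aside, at the transition state: acetonitrile in the conductor-like model lowers the barrier in 30 of them, leaves it about the same in 35 and raises it in 35; this step is among the 30 with the lower barrier; in SMD acetonitrile lowers this step's barrier.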